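The path opens at the reactant end, before any bond has started to change, with two separate molecules, and the whole change is written `C[Si](C)(C)[CH:3]=[N+:2]=[N-:4].FC(F)[C:9]#[CH:6]>>C[Si](C)(C)[C@@H:3]1[N:2]=[N:4][C:9](C(F)F)=[CH:6]1`. As drawn, from left to right, this step is a 1,3-dipolar cycloaddition of a diazo compound to an alkyne.

One molecule, `C[Si](C)(C)[CH:3]=[N+:2]=[N-:4]`, holds a chain of three heavy atoms: C3, N2 and N4. N2 is the central atom of that chain and carries a formal positive charge, while the terminal atom N4 carries a formal negative charge. C3 is drawn with a double bond to N2, and it bears one hydrogen and a trimethylsilyl group, attached through silicon. The other molecule, `[CH:6]#[C:9]C(F)F`, holds the triple bond C6-C9. C6 is the terminal carbon of the alkyne and bears one hydrogen. C9 is the internal carbon and bears a difluoromethyl group, whose carbon carries two fluorine atoms and one hydrogen. The fluorine atoms are bound to that carbon and stand next to C9, attached to it through that one atom.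

Two bonds form in this step: C3-C6 and N4-C9. Each new bond joins one end of the chain to one carbon of the alkyne. The carbon that bears the silyl group meets the alkyne carbon that bears hydrogen, and the terminal nitrogen meets the alkyne carbon that bears the difluoromethyl group. N2, the central atom, takes part in neither new bond. C3-N2 drops to a single bond. C6-C9 goes from a triple bond to a double bond as drawn. No atom leaves, and every atom of both molecules ends up in one product.

That product, `C[Si](C)(C)[C@H:3]1[CH:6]=[C:9](C(F)F)[N:4]=[N:2]1`, is a five-membered ring that runs through C3, N2, N4, C9 and C6 and closes back to C3. Neither nitrogen carries a formal charge there. C3 now has four single bonds, to N2, C6, hydrogen and silicon. The trimethylsilyl group stays on C3, the difluoromethyl group stays on C9, and the hydrogen stays on C6. Neither nitrogen bears a substituent in any of the structures.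

At the saddle point, the reacting atoms form a ring of five atoms. What remains to place is where that saddle point lies between the two ends of the path.

How far a bond has come means the share that it has made of its change in Wiberg bond order between the path's two ends; energies are electronic, at B3LYP-D3(BJ)/def2-SVP, in the gas phase, counted from the complex of the two partners. The barrier comes to 16.5 kcal/mol, the reaction energy to -53.9 kcal/mol. The saddle point has C3-C6 at 2.20 Å (bond order 0.34) and N4-C9 at 2.33 Å (bond order 0.24). The 277 steps of its class, computed alike, have a median of 26% for how far the two forming bonds have come at the saddle point, and eight of ten lie between 23% and 29%; here it is 25% on the mean: this step lies inside that span. Up to a reaction energy of -44.4 kcal/mol, their median, these steps make up the more downhill half, with saddle points at a median of 25%; the other half at 28%: in this class the bonds have come less far at the saddle points of the more downhill steps; this step is of the more downhill half. Three classes, computed alike and ordered by their median reaction energies, each with that median and, behind it, the median of how far the bonds have come at its saddle points: this step's own class, 277 steps: -44.4 kcal/mol, 26%; 144 steps of the kind a Chapman rearrangement: -18.8 kcal/mol, 46%; 113 steps of the kind a loss of dihydrogen from a cyclohexa-1,4-diene to an arene: -2.4 kcal/mol, 48%. A next step of this step's class has 3 points to allow for around the class's median: eight of ten or more of its steps keep within that; less far the more downhill that next step is.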